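As drawn, `CC(=O)/[CH:5]=[N+:6](\C)[CH2-:8].C[CH:3]=[CH2:7]>>CC(=O)[C@@H:5]1[N:6](C)[CH2:8][CH2:7][C@H:3]1C` places an acetyl group on C5, a methyl group on N6 and a further methyl group on C3. As drawn, from left to right, this step is a 1,3-dipolar cycloaddition of an azomethine ylide to an alkene. On the left, the ylide is a chain of three atoms, C5, N6 and C8: C5 carries one hydrogen besides the acetyl group and is doubly bonded to N6, which bears a formal positive charge, while C8 carries two hydrogens and a formal negative charge. Its partner is propene, whose double bond joins C3, with one hydrogen and the methyl group, to the methylene end C7. On the right stands one neutral molecule, a pyrrolidine, with no formal charge on any atom. Its ring holds five atoms, four carbons and one nitrogen. C5-C3 and C8-C7 form, two new carbon-carbon bonds. C3-C7 drops to a single bond, and the carbon-nitrogen double bond of the ylide appears as a single bond; no drawn bond breaks. In the product, C5 bears the acetyl group and C3 the methyl group, on neighbouring ring carbons, and each of the two is drawn as a stereocentre of defined configuration. Electronic energies in the gas phase are used throughout; a reaction energy is the difference between the separate, relaxed molecules of the two sides; both levels are run on one set of geometries, from B3LYP-D3(BJ)/def2-SVP. For this step the calculation gives a reaction energy of -53.7 kcal/mol at B3LYP-D3(BJ)/def2-SVP and of -61.2 kcal/mol at ωB97M-V/def2-TZVP; the shift is -7.5 kcal/mol. In this class, with 449 steps counted, the same change of level shifts the reaction energy by -6.9 kcal/mol in the median, by -8.5 kcal/mol to -5.0 kcal/mol in eight of ten; among those counted, this step lies inside that span. On a further step of the class, take 6.9 kcal/mol off the value at B3LYP-D3(BJ)/def2-SVP, and the result estimates its reaction energy at ωB97M-V/def2-TZVP, with a margin of 1.9 kcal/mol (how far the span above reaches from its median); what the margin covers is the shift's spread among the counted steps, not the error of either level. This step by the rule: -53.7 kcal/mol less 6.9 kcal/mol comes to -60.6 kcal/mol; the calculation at ωB97M-V/def2-TZVP has -61.2 kcal/mol, a gap of 0.6 kcal/mol, inside the margin.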